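The step to be analysed is `[H]/N=[C:7](\C)[C:8](=O)[CH2:2][C:1](=C)C>>O=[C:8]=[CH2:2].[H]/N=[C:7](\C)[C:1](=C)C`. How high is the barrier above the reactant, and what is the reaction energy? The answer is wanted in the following convention. The RGD1 data set reports no path followed from this saddle point at a DFT level; it assigned the saddle point to this reaction with a trained classifier. The saddle point and the energies are the set's: electronic energies at B3LYP-D3/TZVP in the gas phase, each side as the set optimised it, each molecule on its own. Ours, at B3LYP-D3(BJ)/def2-SVP on the set's geometries, are the bond orders (Wiberg, IAO basis) and the IAO charges.

In the reactant, the imine carbon C7 is bonded to the carbonyl carbon C8, C8 to the methylene carbon C2, and C2 to the alkene carbon C1. In the products, C8 and C2 make up the ketene `[CH2:2]=[C:8]=O`, and C7 is bonded directly to C1 in `[H]/N=[C:7](\C)[C:1](=C)C`. Reading the two sides against each other, C7-C1 forms, while C2-C1 breaks and C8-C7 breaks. C2-C8 rises to a double bond. The two-carbon unit between C7 and C1 is thus taken out of the chain, and the reacting atoms C7, C8, C2 and C1 form a ring of four atoms at the transition state.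

What are the three changing distances in that ring? The optimised saddle point has C7-C1 at 2.03 Å and C2-C1 at 2.55 Å and C8-C7 at 1.78 Å at the transition state. How far has each breaking bond changed in bond order? For the two breaking bonds, C2-C1 stands at 81% of its change in bond order, and C8-C7 stands at 41% of its change in bond order; C2-C1 is further along than C8-C7 at the transition state. What of the new bond? Here C7-C1 stands at 36% of its change in bond order at the transition state. How evenly are the changes shared? The bond orders yield a synchronicity of 0.73 at the transition state. Where does the saddle point lie between the two sides? By the average, on average the three forming and breaking bonds stand at 53% of their change in bond order at the transition state, and this is a central transition state.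

How high is the climb? The calculation finds a 92.3 kcal/mol barrier above the reactant. How do the two products compare with the reactant in energy? The computed energies give a reaction energy of 19.0 kcal/mol. For the back reaction there is a 73.3 kcal/mol reverse barrier above the separate products.

The answer: a barrier of 92.3 kcal/mol above the reactant at B3LYP-D3/TZVP; a reaction energy of 19.0 kcal/mol at B3LYP-D3/TZVP.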